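Start with what is drawn: `FC(F)(F)c1cc[c:6](=[O:7])[nH:2]c1.[OH2:3]>>FC(F)(F)c1cc[c:6]([OH:7])[n:2]c1.[OH2:3]`. N2 is a ring atom and carries H2; its neighbour C6 carries O7 as a carbonyl oxygen, and the six-membered ring holds a trifluoromethyl group on the carbon opposite C6. The other partner is one water molecule, with O3 holding H3. Comparing the two sides, H2-N2 breaks and O3-H3 breaks, H2-O3 forms and O7-H3 forms, and C6-O7 drops to a single bond. The step drawn here, read from left to right, is a tautomerisation by a 1,3-proton shift over one relay molecule.

What has to be known before anyone quotes a height for this step? From which starting point is it counted? What does each level of theory give on the same structures? What does the surrounding medium contribute? And where does the path end? None of this can be read off the drawing.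

The terms have to be fixed before any figure: the level is ωB97M-V/def2-TZVP//B3LYP-D3(BJ)/ma-def2-SVP (with p functions on hydrogen) in a conductor-like polarizable continuum model of water and the energies are given in electronic energy, unless something else is named; a barrier is counted from the separated molecules; the geometries were optimised in that medium too. The calculation arrives at a barrier of 11.4 kcal/mol at ωB97M-V/def2-TZVP//B3LYP-D3(BJ)/ma-def2-SVP (with p functions on hydrogen) in a conductor-like polarizable continuum model of water, in electronic energy, above the separated molecules.

Is that the one number to quote? The two molecules also form a complex, and this minimum at the reactant end of the path is a starting point of its own. The same saddle point then stands at a barrier of 16.8 kcal/mol at ωB97M-V/def2-TZVP//B3LYP-D3(BJ)/ma-def2-SVP (with p functions on hydrogen) in a conductor-like polarizable continuum model of water, in electronic energy, above the complex of the two partners. How far apart do the two zeros lie? Counted from the complex of the two partners the barrier in electronic energy at B3LYP-D3(BJ)/ma-def2-SVP (with p functions on hydrogen) in a conductor-like polarizable continuum model of water is 5.6 kcal/mol higher than counted from the separated molecules. One caution: in a basis of this size each partner borrows the other's basis functions once the two are close, which lowers the complex and the transition state by a few kcal/mol against the separated molecules (basis-set superposition).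

A careful reader then asks what happens when the structures stay and the method for the energy changes. Level after level on the same structures (the saddle point and the minima on both sides, from B3LYP-D3(BJ)/ma-def2-SVP (with p functions on hydrogen)), the barrier in electronic energy above the separated molecules in a conductor-like polarizable continuum model of water reads 10.2 kcal/mol at B3LYP-D3(BJ)/ma-def2-SVP (with p functions on hydrogen), 9.8 kcal/mol at M06-2X/def2-TZVP, 8.3 kcal/mol at PBE0-D3(BJ)/def2-TZVP and 11.4 kcal/mol at ωB97M-V/def2-TZVP.

And what does the surrounding continuum contribute to the height? Take the comparison with the gas phase, one medium at a time. Going from the gas phase to a conductor-like polarizable continuum model of dichloromethane at B3LYP-D3(BJ)/ma-def2-SVP (with p functions on hydrogen), both on the geometries optimised in a conductor-like polarizable continuum model of water, in electronic energy, raises the barrier, counted from the separated molecules, by 8.5 kcal/mol. Then, going from the gas phase to a conductor-like polarizable continuum model of acetonitrile at B3LYP-D3(BJ)/ma-def2-SVP (with p functions on hydrogen), both on the geometries optimised in a conductor-like polarizable continuum model of water, in electronic energy, raises the barrier, counted from the separated molecules, by 9.4 kcal/mol. Finally, going from the gas phase to a conductor-like polarizable continuum model of water at B3LYP-D3(BJ)/ma-def2-SVP (with p functions on hydrogen), both on the geometries optimised in a conductor-like polarizable continuum model of water, in electronic energy, raises the barrier, counted from the separated molecules, by 9.6 kcal/mol.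

One question remains: where does the step lead? The step shows a 5.2 kcal/mol reaction energy at B3LYP-D3(BJ)/ma-def2-SVP (with p functions on hydrogen) in a conductor-like polarizable continuum model of water, in electronic energy, between the minima at the two ends of the path. It also shows a 3.6 kcal/mol reaction energy at ωB97M-V/def2-TZVP//B3LYP-D3(BJ)/ma-def2-SVP (with p functions on hydrogen) in a conductor-like polarizable continuum model of water, in electronic energy, between the minima at the two ends of the path.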